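`C/[C:3](=[CH:4]/[C:5](C(F)(F)F)=[O:9])[O:8][C:7](=O)c1cccc(Cl)c1`

The bond to be made is O9-C7. The bond to be broken is O8-C7. The reaction as drawn carries the labels of their atoms: `C/[C:3](=[CH:4]/[C:5](C(F)(F)F)=[O:9])[O:8][C:7](=O)c1cccc(Cl)c1>>C[C:3](/[CH:4]=[C:5](/C(F)(F)F)[O:9][C:7](=O)c1cccc(Cl)c1)=[O:8]`.

As drawn, from left to right, this step is a 1,5-shift of an acyl group between the two oxygens of an enol ester of a 1,3-dicarbonyl compound.

Which atom travels between the two oxygens? C7 is the carbon that travels. O9-C7 forms and O8-C7 breaks. On the left of the arrow C7 is tied to O8, on the right to O9, and its own carbonyl oxygen and its aryl ring stay on it throughout.

What holds the two oxygens apart in the reactant? A chain of three carbons does: O8 stands on C3, C3 is joined to C4, C4 to C5, and C5 carries O9. The left-hand molecule is an enol ester with a ketone at the far end of the chain. C3 is the enol carbon, with its double bond to C4, and C5 is the ketone carbon, with its double bond to O9.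

What happens along that chain? C3-O8 rises to a double bond and C4-C3 drops to a single bond. C5-C4 rises to a double bond and O9-C5 drops to a single bond. All four are changes of order within the same step, and the chain itself stays in one piece.

What does the product look like? It is again an enol ester with a ketone at the other end, with the roles of the two ends exchanged. C3 is now the ketone carbon, C5 is the enol carbon, and O9 carries the acyl group.

Which groups sit on the reacting atoms? C3 bears a methyl group and C5 a trifluoromethyl group, while C4 bears a hydrogen. C7 bears the carbonyl oxygen and a benzene ring, and that ring has a chlorine meta to the ring carbon joined to C7. The acyl group therefore leaves the oxygen on the methyl-bearing carbon and arrives at the oxygen on the trifluoromethyl-bearing carbon.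

At B3LYP-D3(BJ)/def2-SVP in the gas phase: electronic energies, counted from the minimum at the reactant end of the path; a bond's progress is the share made of its change in Wiberg bond order between the path's two ends. The step has a barrier of 15.8 kcal/mol and a reaction energy of +0.3 kcal/mol. The saddle point in numbers: O9-C7 1.78 Å (bond order 0.44) and O8-C7 1.78 Å (bond order 0.44).

There the two forming and breaking bonds have come 50% of their way on the mean; in its class, 73 steps computed alike, the median is 50% and eight of ten lie between 49% and 51%: this step lies at that median. These steps split at their median reaction energy, +0.3 kcal/mol: the half with the lower reaction energies has its saddle points at a median of 50%, the other half at 51%: in this class the two halves do not part clearly; this step is of the half with the lower reaction energies. Beside two other classes computed alike, from the most downhill on, each with its median reaction energy and the median of how far the bonds have come at its saddle points: a 1,3-dipolar cycloaddition of an azomethine ylide to an alkyne, 123 steps: -67.2 kcal/mol, 21%; a loss of carbon dioxide from a beta-lactone ([2+2] cycloreversion to an alkene), 142 steps: -14.7 kcal/mol, 59%; this step's class, 73 steps: +0.3 kcal/mol, 50%.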